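`C[C:6]#[N+:7][CH2-:5].CCC/[CH:2]=[CH:8]/C>>CCC[C@@H:2]1[CH2:5][N:7]=[C:6](C)[C@H:8]1C`

`C[C:6]#[N+:7][CH2-:5].C/[CH:8]=[CH:2]/CC#N>>C[C:6]1=[N:7][CH2:5][C@@H:2](CC#N)[C@@H:8]1C`

Each of the two reactions drawn here, read from left to right, is a 1,3-dipolar cycloaddition of a nitrile ylide to an alkene.

The propyl member and the cyanomethyl member differ in one group: C2 of the alkene bears a propyl group in the propyl member and a cyanomethyl group in the cyanomethyl member. Both members start from the same nitrile ylide, a three-atom chain in which the methylene end C5, with its formal negative charge, is joined to N7, with its formal positive charge, and N7 is joined by a triple bond to C6, which carries a methyl group. The alkene partner has its double bond between C2 and C8, and C8 carries a methyl group in both members. In both reactions two bonds form, C6-C8 and C5-C2, and none breaks as drawn. C8-C2 drops to a single bond, and the triple bond of the ylide appears as a carbon-nitrogen double bond in the product. The changed group sits directly on C2, an atom of the new C5-C2 bond; in the cyanomethyl member, the cyano group stands one carbon away from C2. Each product is a neutral five-membered cyclic imine with the ring atoms C2, C5, N7, C6 and C8, a double bond between C6 and N7, methyl groups on C6 and C8, and the propyl or cyanomethyl group on C2.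

A barrier means, for both members, the height above the separated molecules; every barrier below is an electronic energy at B3LYP-D3(BJ)/def2-SVP; gaps of 1.0 kcal/mol or less are left uncalled; the geometries come from the gas phase for both media.

The propyl member's barrier stands at 6.1 kcal/mol and the cyanomethyl member's at 2.7 kcal/mol in the gas phase: the cyanomethyl member has the lower barrier, by 3.4 kcal/mol.

In a conductor-like polarizable continuum model of acetonitrile the barrier is 7.9 kcal/mol for the propyl member and 5.2 kcal/mol for the cyanomethyl member: the two lie 2.7 kcal/mol apart, and the cyanomethyl member has the lower barrier.

The propyl member's barrier moves by +1.8 kcal/mol from the gas phase to the conductor-like model of acetonitrile, the cyanomethyl member's by +2.5 kcal/mol; with its sign, as the cyanomethyl member's barrier less the propyl member's, the gap reads -3.4 kcal/mol and then -2.7 kcal/mol: a move of 0.7 kcal/mol.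

With 128 pairs of 130 reactions of this class counted, barriers move by 2.0 kcal/mol in the median, gaps by 0.5 kcal/mol, each taken without its sign; in eight of ten pairs the gap moves by 1.0 kcal/mol at most; where the gap is called in the gas phase, in 94 pairs, the order holds in the conductor-like model of acetonitrile in 87, turns in none and is too close to call in 7; this pair is among those counted.

When a further pair of the class is taken up, the gap in the conductor-like model of acetonitrile is estimated as the gap in the gas phase, plus or minus 1.0 kcal/mol in eight cases of ten; a barrier by itself moves by 2.0 kcal/mol in the median, at least twice as far as a gap (0.5 kcal/mol); these numbers are on the change of medium alone, not on how true the continuum model is.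

Here the gap moves by 0.7 kcal/mol, which is within the allowance of 1.0 kcal/mol; and the order stands: the lower barrier is the cyanomethyl member's in the gas phase and in the conductor-like model of acetonitrile.

How often such an estimate holds was counted on some computed cases of the class; for further cases it may hold less often.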